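`O=[c:7]1[o:3][c:1](-c2ccc(C(F)(F)F)s2)[n:9][s:2]1`

Look at the five-membered ring in the drawing. C7 carries the exocyclic oxygen and stands between O3 and S2. C1 stands between O3 and N9, and it carries a thiophene ring that bears a trifluoromethyl group. Here is the step: `O=[c:7]1[o:3][c:1](-c2ccc(C(F)(F)F)s2)[n:9][s:2]1>>O=[C:7]=[O:3].FC(F)(F)c1ccc([C:1]#[N+:9][S-:2])s1`. As drawn, from left to right, this step is a loss of carbon dioxide from a 1,3,4-oxathiazol-2-one to a nitrile sulfide.

Which bonds must go? C1-O3 breaks and S2-C7 breaks. C7 leaves with both its oxygens, and C7-O3 rises to a double bond. C1, N9 and S2 remain as one chain, and C1-N9 rises to a triple bond.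

What should such a step cost you? The forecaster reasoned that two ring bonds breaking at once would cost energy before the new multiple bonds paid it back. It judged that the substituent on C1 would shift the barrier only a little. The forecaster thought of carbon dioxide as exceptionally stable and of the nitrile sulfide as a high-energy dipole. It expected that stability to fall short of paying for the dipole and the lost delocalization of the ring, leaving the step uphill.

How high is the climb, then? Barriers are counted from the reactant at its lowest located minimum; unless something else is named they are given in electronic energy, in the gas phase, at ωB97M-V/def2-TZVP//B3LYP-D3(BJ)/def2-SVP. The calculation finds a barrier in electronic energy above the reactant at its lowest located minimum at ωB97M-V/def2-TZVP//B3LYP-D3(BJ)/def2-SVP in the gas phase that comes to 43.7 kcal/mol. As to the height of the climb, the blind forecast of 33.0 kcal/mol for the barrier in electronic energy above the reactant at its lowest located minimum at ωB97M-V/def2-TZVP//B3LYP-D3(BJ)/def2-SVP in the gas phase lies 10.7 kcal/mol under the calculated value.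

Now change the kind of energy while the saddle point stays put. Zero-point energy is the vibrational energy a molecule keeps even in its lowest vibrational state. With it you get a barrier in electronic energy with zero-point energy above the reactant at its lowest located minimum at ωB97M-V/def2-TZVP//B3LYP-D3(BJ)/def2-SVP in the gas phase that comes to 41.6 kcal/mol. Enthalpy comes next, with a barrier in enthalpy above the reactant at its lowest located minimum at ωB97M-V/def2-TZVP//B3LYP-D3(BJ)/def2-SVP in the gas phase that comes to 42.1 kcal/mol. Then you reach a barrier in free energy (harmonic, 1 atm) above the reactant at its lowest located minimum at ωB97M-V/def2-TZVP//B3LYP-D3(BJ)/def2-SVP in the gas phase that comes to 40.3 kcal/mol. Treat the low modes differently and you read a barrier in free energy (low modes after Grimme, 1 atm) above the reactant at its lowest located minimum at ωB97M-V/def2-TZVP//B3LYP-D3(BJ)/def2-SVP in the gas phase that comes to 40.7 kcal/mol. What of the standard state? Change it and you meet a barrier in free energy (harmonic, 1 M) above the reactant at its lowest located minimum at ωB97M-V/def2-TZVP//B3LYP-D3(BJ)/def2-SVP in the gas phase that comes to 40.3 kcal/mol. Its partner with the treated low modes stands at a barrier in free energy (low modes after Grimme, 1 M) above the reactant at its lowest located minimum at ωB97M-V/def2-TZVP//B3LYP-D3(BJ)/def2-SVP in the gas phase that comes to 40.7 kcal/mol.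

What about the method? Keep the geometries and change the level. On the geometries optimised at B3LYP-D3(BJ)/def2-SVP, the saddle point's and those of the minima on both sides, the barrier in electronic energy above the reactant at its lowest located minimum in the gas phase comes to 35.0 kcal/mol at B3LYP-D3(BJ)/def2-SVP, 35.8 kcal/mol at B3LYP-D3(BJ)/6-31G(d), 43.3 kcal/mol at M06-2X/6-31G(d), 42.9 kcal/mol at ωB97X-D/def2-TZVP and 43.7 kcal/mol at ωB97M-V/def2-TZVP. Which way does each one go? Set against B3LYP-D3(BJ)/def2-SVP, B3LYP-D3(BJ)/6-31G(d)//B3LYP-D3(BJ)/def2-SVP moves the barrier, counted from the reactant at its lowest located minimum, by 0.8 kcal/mol, which counts as about the same, both in electronic energy in the gas phase. Next, set against B3LYP-D3(BJ)/def2-SVP, M06-2X/6-31G(d)//B3LYP-D3(BJ)/def2-SVP raises the barrier, counted from the reactant at its lowest located minimum, by 8.3 kcal/mol, both in electronic energy in the gas phase. Then, set against B3LYP-D3(BJ)/def2-SVP, ωB97X-D/def2-TZVP//B3LYP-D3(BJ)/def2-SVP raises the barrier, counted from the reactant at its lowest located minimum, by 7.9 kcal/mol, both in electronic energy in the gas phase.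

Now the continuum solvents, one at a time. Going from the gas phase to a conductor-like polarizable continuum model of acetonitrile at B3LYP-D3(BJ)/def2-SVP, in electronic energy, moves the barrier, counted from the reactant at its lowest located minimum, by 0.6 kcal/mol, which counts as about the same. Next, going from the gas phase to the SMD (solvation model based on density) continuum model of acetonitrile at B3LYP-D3(BJ)/def2-SVP, in electronic energy, moves the barrier, counted from the reactant at its lowest located minimum, by 0.5 kcal/mol, which counts as about the same. The second solvent enters here: going from the gas phase to a conductor-like polarizable continuum model of toluene at B3LYP-D3(BJ)/def2-SVP, in electronic energy, moves the barrier, counted from the reactant at its lowest located minimum, by 0.3 kcal/mol, which counts as about the same. Finally, going from the gas phase to the SMD (solvation model based on density) continuum model of toluene at B3LYP-D3(BJ)/def2-SVP, in electronic energy, moves the barrier, counted from the reactant at its lowest located minimum, by 0.5 kcal/mol, which counts as about the same.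

Where does the step lead? The path ends at a reaction energy in electronic energy between the minima at the two ends of the path at ωB97M-V/def2-TZVP//B3LYP-D3(BJ)/def2-SVP in the gas phase that comes to 18.6 kcal/mol. Its two ends also carry a reaction energy in electronic energy between the minima at the two ends of the path at B3LYP-D3(BJ)/def2-SVP in the gas phase that comes to 8.0 kcal/mol. The parted molecules show a reaction energy in electronic energy between the separate, relaxed molecules of the two sides at ωB97M-V/def2-TZVP//B3LYP-D3(BJ)/def2-SVP in the gas phase that comes to 22.8 kcal/mol. The blind forecast of 8.0 kcal/mol for the reaction energy in electronic energy between the separate, relaxed molecules of the two sides at ωB97M-V/def2-TZVP//B3LYP-D3(BJ)/def2-SVP in the gas phase lies 14.8 kcal/mol under the calculated value.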